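`Br[C:2]([CH:1]=[CH2:4])=[CH2:8].C/[N:7]=[CH:5]/C1OCCO1`

Notes to self: start from the drawing. One molecule is a four-carbon chain with two double bonds, and a bromine sits on C2. C2 also holds the methylene end C8, and its neighbour C1 holds the methylene end C4. The other molecule has a carbon-nitrogen double bond, C5-N7: a methyl group sits on N7, and C5 carries a five-membered acetal ring with two oxygens.

Drawn in full, the step is `Br[C:2]([CH:1]=[CH2:4])=[CH2:8].C/[N:7]=[CH:5]/C1OCCO1>>C[N:7]1[CH2:4][CH:1]=[C:2](Br)[CH2:8][C@H:5]1C1OCCO1`.

The step drawn here, read from left to right, is a hetero-Diels-Alder reaction of a diene with a heterodienophile.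

Comparing the two sides, C8-C5 forms and C4-N7 forms, so a ring of six atoms closes. C5-N7 drops to a single bond, C1-C4 drops to a single bond, C8-C2 drops to a single bond and C2-C1 rises to a double bond. The transition state is endo, and its reacting atoms form a ring of six atoms.

How high should the climb be, from the structures alone? The forecaster reasoned that the imine was a poor partner, with only a methyl group on nitrogen and a saturated acetal on carbon. The forecaster thought that the internal bromine would add little to the diene's donor ability, and it reasoned that the diene would pay to reach its reactive conformation. The forecaster expected these features to push the barrier upward. The forecaster reasoned that the reaction should still run downhill, with two pi bonds traded for two sigma bonds. It expected a gain somewhat smaller than for an all-carbon case, with a carbon-nitrogen double bond consumed.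

Now the calculation. Here the level is ωB97M-V/def2-TZVP//B3LYP-D3(BJ)/def2-SVP in the gas phase, energies are told in electronic energy and a barrier is measured from the separated molecules, save where something else is named. The saddle point comes out with a barrier of 24.6 kcal/mol above the separated molecules, in electronic energy at ωB97M-V/def2-TZVP//B3LYP-D3(BJ)/def2-SVP in the gas phase. On the height of the climb, the blind forecast of 32.0 kcal/mol for the barrier in electronic energy above the separated molecules at ωB97M-V/def2-TZVP//B3LYP-D3(BJ)/def2-SVP in the gas phase lies 7.4 kcal/mol over the calculated value.

Next, the kind of energy. Next in line is a barrier of 26.7 kcal/mol above the separated molecules, in electronic energy with zero-point energy at ωB97M-V/def2-TZVP//B3LYP-D3(BJ)/def2-SVP in the gas phase. The enthalpy of activation is the enthalpy of the saddle point minus that of the separated reactants, with zero-point and thermal vibrational energy included on top of the electronic energy. Then comes a barrier of 25.8 kcal/mol above the separated molecules, in enthalpy at ωB97M-V/def2-TZVP//B3LYP-D3(BJ)/def2-SVP in the gas phase. One stop on, the saddle point stands at a barrier of 41.3 kcal/mol above the separated molecules, in free energy (harmonic, 1 atm) at ωB97M-V/def2-TZVP//B3LYP-D3(BJ)/def2-SVP in the gas phase. Swapping the treatment of the low modes gives a barrier of 41.4 kcal/mol above the separated molecules, in free energy (low modes after Grimme, 1 atm) at ωB97M-V/def2-TZVP//B3LYP-D3(BJ)/def2-SVP in the gas phase. The change of standard state brings a barrier of 39.4 kcal/mol above the separated molecules, in free energy (harmonic, 1 M) at ωB97M-V/def2-TZVP//B3LYP-D3(BJ)/def2-SVP in the gas phase, and its partner entry is a barrier of 39.5 kcal/mol above the separated molecules, in free energy (low modes after Grimme, 1 M) at ωB97M-V/def2-TZVP//B3LYP-D3(BJ)/def2-SVP in the gas phase.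

Now the same geometries under other levels. Side by side, the barrier in electronic energy above the separated molecules in the gas phase, always with the saddle point and the minima on both sides as optimised at B3LYP-D3(BJ)/def2-SVP, comes to 16.8 kcal/mol at B3LYP-D3(BJ)/def2-SVP, 22.7 kcal/mol at B3LYP-D3(BJ)/def2-TZVP, 23.7 kcal/mol at M06-2X/def2-TZVP, 15.3 kcal/mol at PBE0-D3(BJ)/def2-SVP and 24.6 kcal/mol at ωB97M-V/def2-TZVP. Taken against the level of the geometries, from B3LYP-D3(BJ)/def2-SVP to B3LYP-D3(BJ)/def2-TZVP//B3LYP-D3(BJ)/def2-SVP the barrier, counted from the separated molecules, rises by 5.9 kcal/mol; both barriers are in electronic energy in the gas phase. Likewise, from B3LYP-D3(BJ)/def2-SVP to M06-2X/def2-TZVP//B3LYP-D3(BJ)/def2-SVP the barrier, counted from the separated molecules, rises by 6.9 kcal/mol; both barriers are in electronic energy in the gas phase. From B3LYP-D3(BJ)/def2-SVP to PBE0-D3(BJ)/def2-SVP//B3LYP-D3(BJ)/def2-SVP the barrier, counted from the separated molecules, falls by 1.5 kcal/mol; both barriers are in electronic energy in the gas phase.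

Where does the step lead? The path ends at a -31.3 kcal/mol reaction energy between the minima at the two ends of the path, in electronic energy at ωB97M-V/def2-TZVP//B3LYP-D3(BJ)/def2-SVP in the gas phase. The geometry's own level has a -31.1 kcal/mol reaction energy between the minima at the two ends of the path, in electronic energy at B3LYP-D3(BJ)/def2-SVP in the gas phase. The full reaction comes to a -37.3 kcal/mol reaction energy between the separate, relaxed molecules of the two sides, in electronic energy at ωB97M-V/def2-TZVP//B3LYP-D3(BJ)/def2-SVP in the gas phase. The blind forecast of -25.0 kcal/mol for the reaction energy in electronic energy between the separate, relaxed molecules of the two sides at ωB97M-V/def2-TZVP//B3LYP-D3(BJ)/def2-SVP in the gas phase lies 12.3 kcal/mol over the calculated value.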